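Exam question: given the step `COC(=O)[C@@:7]12[CH:9]=[CH:3][C@@H:4]([C:1](=O)[O:2]1)[CH:6]=[C:10]2C(C)=O>>COC(=O)[c:7]1[cH:9][cH:3][cH:4][cH:6][c:10]1C(C)=O.O=[C:1]=[O:2]`, follow the path bond by bond and state where the transition state lies and how high the barrier is.

Bridgehead C7 carries the ester group and is bonded to O2 of the lactone bridge, and its ring neighbour C10 carries the acetyl group. The other bridgehead, C4, bears one hydrogen and is bonded to the carbonyl carbon C1. C1 and O2 are joined to each other, and the bridge spans the carbocycle made of C7, C9, C3, C4, C6 and C10. That ring holds the double bonds C3-C9 and C6-C10 as drawn. Two bonds break, C4-C1 and C7-O2. The atoms C1 and O2 leave as `O=C=O`, and the ring carbons remain in `COC(=O)[c:7]1[cH:9][cH:3][cH:4][cH:6][c:10]1C(C)=O`, with the ester group on C7 and the acetyl group on C10.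

The step drawn here, read from left to right, is a retro-Diels-Alder loss of carbon dioxide from the bicyclic adduct of a 2-pyrone and an alkyne.

From these structures the forecaster reasoned that the polar carbon-oxygen bond C7-O2 at the quaternary bridgehead would stretch first and that C4-C1 would lag. The forecaster expected a single stage, with one transition state and no intermediate. The forecaster judged that both bonds would be only partly stretched at the transition state and that this point would lie roughly midway. The forecaster reasoned that the pull of the forming ring should keep the barrier down and that the ester and acetyl groups would not hinder the loss of the bridge much.

For the energies, the level is B3LYP-D3(BJ)/def2-SVP in the gas phase and the energies are given in electronic energy, unless something else is named; a barrier is counted from the minimum at the reactant end of the path. Bond orders are Wiberg bond orders in the IAO basis.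

The two bonds to watch are C4-C1 and C7-O2: 2% into the stretch of the path in which the bonds change, the electronic energy at B3LYP-D3(BJ)/def2-SVP in the gas phase stands at 4.2 kcal/mol above the minimum at the reactant end of the path; C4-C1 is 1.57 Å long (bond order 0.87), C7-O2 is 1.59 Å long (0.81).

Where does the transition state lie? The transition state comes at 35% of the stretch of the path in which the bonds change. The blind forecast that the transition state would be central does not hold: judged by how far the bond changes have come at the transition state, 39% on average (under 40% early, over 60% late), the transition state is early; the per cent of the stretch says where it lies on the way, which is another measure.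

How high is the climb to that transition state? The calculation gives a barrier in electronic energy above the minimum at the reactant end of the path at ωB97M-V/def2-TZVP//B3LYP-D3(BJ)/def2-SVP in the gas phase that comes to 19.4 kcal/mol. The path itself has a barrier in electronic energy above the minimum at the reactant end of the path at B3LYP-D3(BJ)/def2-SVP in the gas phase that comes to 13.9 kcal/mol. The blind forecast of 27.0 kcal/mol for the barrier in electronic energy above the minimum at the reactant end of the path at B3LYP-D3(BJ)/def2-SVP in the gas phase came out 13.1 kcal/mol too high.

Do C7-O2 and C4-C1 change together or one after the other? The blind forecast that C7-O2 would change before C4-C1 along the path has the numbers leaning in its favour: they put C7-O2 ahead, though not by enough on every measure for a firm call. Along the path, C7-O2 is half changed at 36% of the stretch of the path in which the bonds change, and C4-C1 is half changed at 50% of that stretch.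

As for the form of the path, the blind forecast that the path would run in one stage holds: the path has a single stage.

The bridge bonds C4-C1 and C7-O2 are the ones to read again: 97% into the stretch of the path in which the bonds change, the electronic energy at B3LYP-D3(BJ)/def2-SVP in the gas phase stands at 21.7 kcal/mol below the minimum at the reactant end of the path; C4-C1 is 2.39 Å long (bond order 0.07), C7-O2 is 2.32 Å long (0.03).

The point at 97% of that stretch is not the path's end: its energy stands 32.4 kcal/mol above the minimum at the product end of the path. The whole step comes with a -54.1 kcal/mol reaction energy in electronic energy between the minima at the two ends of the path at B3LYP-D3(BJ)/def2-SVP in the gas phase.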